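How high is the barrier for this ketone reduction? Begin with the drawing, a thiophene ketone meeting a ruthenium hydride: `CSc1scc2c1[C:5](=[O:1])CCC2.[RuH:3]<-1<-2<-3<-4<-56(<-[cH]7[cH]5[cH]1[cH]2[cH]4[cH]37)<-[NH2:6]CC[N]6S(c1ccc(C)cc1)(=O)=O>>CSc1scc2c1[C@H:5]([OH:1])CCC2.[Ru:3]1<-2<-3<-4<-5<-6(<-[cH]7[cH]6[cH]5[cH]2[cH]3[cH]74)[NH:6]CC[N]1S(=O)(=O)c1ccc(C)cc1`

The step is the reduction of a carbonyl group by a ruthenium hydride and the amine bound beside it. As drawn, C5-H3 and O1-H6 form while Ru3-H3 and N6-H6 break. Energies and structures are those of a neural network potential, OrbMol v2. At the start Ru3 holds benzene and a tosylated ethylenediamine, with the hydride H3 on Ru3 and the proton H6 on N6. The partner nitrogen of N6, bonded to Ru3 as well, bears the tosyl group. The ketone group C5-O1 belongs to a carbocycle fused to a thiophene ring, and a methylthio group sits on the thiophene carbon beside the fusion. The two drawn molecules form one complex at the start and at the end. The aromatic ring on C5 faces the ring ligand of Ru3, and the opposite arrangement was not computed.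

The forecaster had the structures, the type of step, the method and a remark on the start, but no number. The forecaster pictured H3 and H6 moving together to the carbonyl in one concerted, asynchronous step, with the hydride leading and O1 drawing H6 from N6 later. It reasoned that the tosyl group made the amine proton more acidic and steadied the amido product by pulling charge from the nitrogen. It judged the carbonyl a poor electrophile, as the thiophene ring donated electrons into it and the methylthio group added donation and crowding, and it therefore expected a later saddle point and a somewhat higher barrier than for a simple aryl ketone. It also expected attractive stacking between benzene and the aromatic ring on C5 to take a little off the saddle point. It reasoned that the step ran uphill, as the carbonyl lost its conjugation with the ring and a saturated hydride complex became an unsaturated amido species, while the strong new bonds and a hydrogen-bonded product paid back part of that cost. It expected C5-H3 to remain well stretched at the saddle point and Ru3-H3 to be only moderately extended.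

OrbMol v2 was fitted to ωB97M-V/def2-TZVPD; a small network trained at this level on like steps corrected the electronic energies. The electronic energies include no zero-point energy, while a hydrogen moves in this step. Barriers count from the starting form, as gas-phase electronic energy. The step takes a climb of 23.4 kcal/mol to the saddle point. A single conformer and arrangement of the partners was followed, and a lower one may exist. On the barrier the forecaster gave 10.0 kcal/mol, which is 13.4 kcal/mol too low. The second minimum sits 10.7 kcal/mol above the first, which leaves 12.7 kcal/mol for the reverse step. For end minus start the guess was 6.0 kcal/mol, 4.7 kcal/mol too low.

Now follow the hydrogens. At the transition state the hydride lies nearer to carbon than to the metal but still bridges both, and the proton is on the move. At the top of the barrier C5-H3 stands at 1.21 Å, and at the top of the barrier Ru3-H3 stands at 1.91 Å. For C5-H3 in the transition state the guess stood at 1.50 Å, 0.29 Å too long, and the guess of 1.76 Å for Ru3-H3 in the transition state came out 0.15 Å too short. O1-H6 is 1.26 Å at the top of the barrier, and N6-H6 reads 1.23 Å at the top of the barrier. At the top of the barrier the angle Ru3-H3-C5 comes to 147°, and the angle N6-H6-O1 is 166° at the top of the barrier. O1-C5 is 1.33 Å at the top of the barrier, and at the top of the barrier Ru3-N6 comes to 2.09 Å. No bond lengths are given for the start and the end, as too few were checked. A stop on the way, at an ion pair in which only the hydride has moved, is not ruled out by this method, and it would mean a second saddle point. The earlier and later steps of the cycle were not computed.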